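The bonds to be made in `CC(C)/[CH:5]=[S+:4]/[O-:1].C[C:7]#[C:2]c1ccco1>>CC(C)[C@H:5]1[S:4][O:1][C:7](C)=[C:2]1c1ccco1` are C5-C2 and O1-C7. The step drawn here, read from left to right, is a 1,3-dipolar cycloaddition of a sulfine (a thiocarbonyl oxide) to an alkyne. This sulfine has two forms, and this step starts from the one with the larger group on carbon across from the oxygen; its barrier and reaction energy count from that form alone. The sulfine is a chain of three atoms: C5 is double-bonded to S4, and S4 carries O1. As drawn, S4 bears a formal plus charge and O1 a formal minus charge. C5 also carries an isopropyl group and one hydrogen. The alkyne has its triple bond between C7 and C2. A methyl group sits on C7, and a furan ring sits on C2, joined through the ring carbon next to the furan oxygen. The new bond C5-C2 joins the carbon end of the sulfine to the furan-bearing alkyne carbon, and the new bond O1-C7 joins the oxygen end to the methyl-bearing alkyne carbon. C5-S4 drops to a single bond, and C2-C7 drops to a double bond. The product is a neutral five-membered ring of C5, S4, O1, C7 and C2, with the formal charges gone. C5 there carries four different groups, and the product is drawn as one configuration at that centre. Every structure stays as optimised in the gas phase; a solvent model changes the energy alone; a barrier is counted from the separated molecules; the barriers told here are electronic energies, all at B3LYP-D3(BJ)/def2-SVP. This step has a barrier of 10.0 kcal/mol in the gas phase and one of 14.2 kcal/mol in a conductor-like polarizable continuum model of acetonitrile: a change of +4.2 kcal/mol. Among the steps counted for the class, 695 in all, the median shift of the barrier is +3.1 kcal/mol; eight of ten lie between +1.5 kcal/mol and +4.2 kcal/mol; this step belongs to those counted and lies at the upper edge of that span. When a further step of the class is taken up, to get the barrier in the conductor-like model of acetonitrile, add 3.1 kcal/mol to the one in the gas phase; the margin that goes with the estimate is 1.6 kcal/mol (so far does the span reach from its median); the margin takes up the spread of the shift: how near a continuum model comes to a real solvent is another matter; with 1.6 kcal/mol of margin on 3.1 kcal/mol, eight cases of ten share the sign of the shift, while its size runs from +1.5 kcal/mol to +4.2 kcal/mol. On the present step 10.0 kcal/mol plus 3.1 kcal/mol comes out at 13.1 kcal/mol; the barrier computed in the conductor-like model of acetonitrile is 14.2 kcal/mol; the two lie 1.1 kcal/mol apart, inside the margin; the barrier in the gas phase, left as it is, lies 4.2 kcal/mol from the value computed in the conductor-like model of acetonitrile. A basis as small as def2-SVP describes oxidised sulfur poorly. This step's gas-phase barrier is better taken from ωB97M-V/def2-TZVP, which on the same geometries gives 20.4 kcal/mol.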